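`C[C:3](=[O:9])[O:1][CH2:4][CH2:5]c1ccncc1`

A methyl group sits on C3 and a pyridine ring sits on C5, at the two ends of the reacting chain: `C[C:3](=[O:9])[O:1][CH2:4][CH2:5]c1ccncc1>>C[C:3]([OH:9])=[O:1].c1cc([CH:5]=[CH2:4])ccn1`.

As drawn, from left to right, this step is an ester pyrolysis (syn elimination of an acid from a carboxylic or carbonic ester).

What is the reactant? The molecule `C[C:3](=[O:9])[O:1][CH2:4][CH2:5]c1ccncc1` is an acetate ester. C3 is its carbonyl carbon: it is double-bonded to O9, single-bonded to O1, and it bears the methyl group. O1 joins C3 to C4, a methylene carbon with two hydrogens, whose other neighbour is C5.

What sits at C5? This is a second methylene carbon. It bears H5, one further hydrogen and the pyridine ring. The ring has six members, one of them nitrogen, and C5 is attached at the ring carbon opposite that nitrogen. No bond of the ring is among those that change.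

Which bonds are lost and which is made? Two bonds break, H5-C5 and C4-O1, and one forms, H5-O9. H5 thus passes from the carbon C5 to the carbonyl oxygen O9, and the ester oxygen O1 parts from C4. At the saddle point the reacting atoms H5, C5, C4, O1, C3 and O9 form a ring of six atoms.

What is new in the two products? One is acetic acid, `C[C:3](=[O:1])[OH:9]`. Its O9 now bears the former H5 as a hydroxyl group, C3-O9 drops to a single bond, and O1-C3 rises to a double bond. The other is the vinylpyridine `[CH2:4]=[CH:5]c1ccncc1`. In it C5-C4 rises to a double bond, C5 bears the ring and one hydrogen, and C4 is a terminal methylene carbon.

Both barriers count from the reactant at its lowest located minimum, at B3LYP-D3(BJ)/def2-SVP, with geometries and harmonic frequencies of that level, as an ideal gas at 298.15 K and 1 atm; in this class one molecule passes through the saddle point. Added here are the changes in zero-point energy and thermal enthalpy and the entropy term, which is minus the temperature times the change in entropy. A correction of -4.3 kcal/mol leads from 43.9 kcal/mol in electronic energy to 39.6 kcal/mol in free energy. 208 reactions of the class are counted: their median correction is -4.8 kcal/mol, and four of five run from -5.8 kcal/mol to -3.8 kcal/mol; here it lies inside that range. For a further reaction of the class: its electronic barrier less 4.8 kcal/mol, margin 1.0 kcal/mol: enough in at least four of five counted reactions. For this reaction the median correction gives 39.1 kcal/mol, the computed barrier 39.6 kcal/mol: a gap of 0.5 kcal/mol, inside the margin.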